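`c1coc([C:2](COC/[CH:4]=[CH:7]/[CH:3]=[CH2:9])=[CH2:1])n1`

Question: which bonds change in the step below, what do the reacting atoms bear in its product, and how high is its barrier?

As drawn, C2 carries an oxazole ring, attached through the ring carbon between oxygen and nitrogen, and also a methylene group of an ether chain, in the reaction `c1coc([C:2](COC/[CH:4]=[CH:7]/[CH:3]=[CH2:9])=[CH2:1])n1>>c1coc([C@@:2]23COC[C@H:4]2[CH:7]=[CH:3][CH2:9][CH2:1]3)n1`. The step drawn here, read from left to right, is an intramolecular Diels-Alder reaction.

The reactant `[CH2:9]=[CH:3]/[CH:7]=[CH:4]/COC[C:2](=[CH2:1])c1ncco1` is one molecule with two unsaturated parts that react. One part is the C1-C2 double bond, with C1 a terminal methylene group and both substituents on C2. The other part is a diene: the double bonds C4-C7 and C9-C3 are joined by the single bond C3-C7, and C9 is a terminal methylene group. C7 and C3 each bear one hydrogen. C4 bears one hydrogen and the far end of the ether chain. Three atoms separate C2 from C4 along that chain: a methylene group, the oxygen and a second methylene group.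

Two bonds form: C9-C1 joins the two terminal methylene carbons, and C4-C2 joins the two carbons that carry the chain. In the same step C1-C2 drops to a single bond, C7-C4 drops to a single bond, C9-C3 drops to a single bond, and C3-C7 rises to a double bond. No bond breaks, and no bond of the oxazole ring changes.

The product `[CH:3]1=[CH:7][C@@H:4]2COC[C@@:2]2(c2ncco2)[CH2:1][CH2:9]1` has two new rings. A six-membered carbon ring holds C2, C4, C7, C3, C9 and C1, with its one double bond at C3-C7. A five-membered ring holds C2, C4, the two chain methylene groups and the oxygen, and it shares C4-C2 with the six-membered ring. C2 is now a quaternary carbon bearing the oxazole ring, and C4 bears one hydrogen. C9 and C1 are now ring methylene groups.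

Counted from the reactant at its lowest located minimum; in this class one molecule passes through the saddle point; all at B3LYP-D3(BJ)/def2-SVP in the gas phase, the geometries and harmonic frequencies too. Zero-point energy is what a molecule's vibrations keep at absolute zero; a barrier takes in its change from starting point to saddle point. A correction of +0.7 kcal/mol leads from 21.9 kcal/mol in electronic energy to 22.6 kcal/mol with zero-point energy. In the 338 reactions counted for this class the median correction is +0.8 kcal/mol, four in five from +0.4 kcal/mol to +1.1 kcal/mol. Among these reactions a correction of +0.8 kcal/mol brought the electronic barrier to the one with zero-point energy, within a margin of 0.4 kcal/mol, in at least four cases in five. Here: 21.9 kcal/mol plus 0.8 kcal/mol makes 22.7 kcal/mol, against 22.6 kcal/mol computed: 0.1 kcal/mol apart, inside the margin.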